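`CC(C)(N)[N:5]=[C:7]=O.C=[CH:1]C`

The bonds to make and break are named by the labels C1, N5 and C7 in this drawing, with H1 standing for the hydrogen that starts on C1: `CC(C)(N)[N:5]=[C:7]=O.C=[CH:1]C>>C=[C:1](C)[C:7](=O)[NH:5]C(C)(C)N`. What changes in this step is this: a carbon-carbon bond forms, a hydrogen-nitrogen bond forms, a carbon-hydrogen bond breaks and a carbon-nitrogen double bond becomes a single bond; the class of this step holds steps that start from two molecules, taken from a public data set and computed anew, that share one pattern of such changes with it. Of a structure only the changing bonds, and which of them have an atom in common, decide on membership; 10 non-hydrogen atoms is the largest member's size. The left-hand molecule is an isocyanate. Its nitrogen, N5, is joined by a double bond to C7, and C7 carries a double bond to oxygen as well, with no hydrogen and no other group on it. On its other side N5 is bonded to a saturated carbon that bears two methyl groups and a primary amino group, which gives that carbon four non-hydrogen neighbours. The other molecule is propene. Its labelled atom C1 is the middle carbon of the three: it carries a methyl group, a double bond to a terminal methylene carbon, and H1, the only hydrogen on C1. In this step H1 leaves carbon for nitrogen, and C1 takes up C7 in its place. C1-H1 breaks, and N5-C7 drops to a single bond. At the saddle point the reacting atoms C1, C7, N5 and H1 form a ring of four atoms. The product is an amide with C7-C1 and N5-H1 as its new bonds: C7 is now a carbonyl carbon attached to both C1 and N5, N5 now bears the former H1, and C1 bears C7 where H1 stood. Electronic energies in the gas phase, barriers from the separated molecules; both levels on geometries from B3LYP-D3(BJ)/def2-SVP. This step's barrier reads 61.4 kcal/mol at M06-2X/def2-TZVP and 59.8 kcal/mol at ωB97M-V/def2-TZVP, a move by -1.6 kcal/mol. In its class, 76 steps computed alike, the same change comes to -0.9 kcal/mol in the median and to between -1.6 kcal/mol and +0.5 kcal/mol in eight of ten: this step lies at the lower edge of that span. The class's median move, -0.9 kcal/mol, is smaller than the allowance, so it is the allowance that counts; for a next step of this class computed alike, add the class's median to its barrier at M06-2X/def2-TZVP and allow 1.4 kcal/mol either way for the barrier at ωB97M-V/def2-TZVP: the sum lay that near in eight of ten or more of the steps counted. With nothing added this step's barriers at M06-2X/def2-TZVP and at ωB97M-V/def2-TZVP lie 1.6 kcal/mol apart; adding the median gives 60.5 kcal/mol and leaves 0.7 kcal/mol: within the allowance. This step belongs to the 76 steps counted.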